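The forecaster saw the two drawn structures, the list of bonds that change, and the method that was to be applied. It saw no energy, no distance and no bond order. The starting material is `C[N:7]([CH2:3][CH:2]=[CH2:9])[C:5](C(F)F)=[CH2:4]`, and the product is `C/[N:7]=[C:5](\C(F)F)[CH2:4][CH2:9][CH:2]=[CH2:3]`.

What do the drawings alone say? N7 carries a methyl group, the allyl chain that begins at C3, and C5. C5 bears the difluoromethyl group and is doubly bonded to the methylene end C4. In the product the chain hangs on C4 through C9, and N7 is doubly bonded to C5. So C4-C9 forms and N7-C3 breaks. C5-N7 rises to a double bond, and C4-C5 drops to a single bond. In the allyl part, C3-C2 rises to a double bond and C2-C9 drops to a single bond. The reacting atoms C4, C5, N7, C3, C2 and C9 close a ring of six atoms at the transition state, and its shape is a chair.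

How high should the barrier be? The forecaster reasoned that the difluoromethyl group would pull electron density away from C5 and so weaken the nucleophilic character of C4. It expected this to add slightly to the barrier, while the lone pair on N7 should still help the cleavage by building the new double bond. The forecaster thought that a neutral rearrangement of this kind would need heating, and it guessed its barrier from that.

How long should the two changing bonds be at the saddle point? The forecaster expected the breaking bond to be stretched clearly beyond an ordinary single bond. It expected the forming bond to be somewhat longer than the breaking one, which it thought would suit a chair of six atoms.

Where on the path should the transition state lie? The forecaster reasoned that bond making and bond breaking would have come comparably far. From that it guessed a central transition state.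

Now the calculation, beginning with geometry. The forming bond ends as a C4-C9 distance of 1.55 Å at the product end of the path, and the optimised saddle point has a C4-C9 distance of 2.18 Å at the transition state. The forecast of 2.20 Å for C4-C9 is 0.02 Å longer than the calculated value and counts as a hit.

The breaking bond starts from an N7-C3 distance of 1.47 Å at the reactant end of the path. At the top of the path the structure shows an N7-C3 distance of 1.97 Å at the transition state. For this second distance, the forecast of 2.00 Å for N7-C3 is 0.03 Å longer than the calculated value and counts as a hit.

How far have the bonds come in terms of bond order? A word on definitions is needed here: the bond orders are of Wiberg's kind, in the IAO basis and the charges are IAO charges, at B3LYP-D3(BJ)/def2-SVP. The analysis of the saddle point has C4-C9 with a bond order of 0.39 at the transition state and N7-C3 with a bond order of 0.50. Around the rest of the ring stand C5-N7 with a bond order of 1.39, C3-C2 with a bond order of 1.39 and C4-C5 with a bond order of 1.45. The sixth bond of the ring is C2-C9 with a bond order of 1.51. Counted as progress, the two forming and breaking bonds have made 44% of their change in bond order on average. The calculation also yields a synchronicity of 0.90 at the transition state, and along the path the bonds change in one stage. On the position of the saddle point, the blind forecast that the transition state would be central holds: the transition state is central.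

What remains is the energy. The convention comes before it: energies are given in free energy (low modes after Grimme, 1 M) at ωB97M-V/def2-TZVP//B3LYP-D3(BJ)/def2-SVP in the gas phase, unless something else is named, and a barrier is counted from the reactant at its lowest located minimum. Between the two sides the computed balance is a reaction energy of -5.8 kcal/mol in free energy (low modes after Grimme, 1 M) between the separate, relaxed molecules of the two sides at ωB97M-V/def2-TZVP//B3LYP-D3(BJ)/def2-SVP in the gas phase. The climb to the chair comes out as a 38.7 kcal/mol barrier in free energy (low modes after Grimme, 1 M) above the reactant at its lowest located minimum at ωB97M-V/def2-TZVP//B3LYP-D3(BJ)/def2-SVP in the gas phase. The blind forecast of 28.0 kcal/mol for the barrier in free energy (low modes after Grimme, 1 M) above the reactant at its lowest located minimum at ωB97M-V/def2-TZVP//B3LYP-D3(BJ)/def2-SVP in the gas phase lies 10.7 kcal/mol under the calculated value.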